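Consider what the two partners carry. In `Cl[Si:5]Cl` the silicon Si5 bears two chlorine atoms and nothing else, and in `C[Si](C)(C)C[SiH3:1]` the silicon Si1 bears three hydrogens, one of them H1, together with a methylene group that links it to a trimethylsilyl group. The reaction as drawn is `Cl[Si:5]Cl.C[Si](C)(C)C[SiH3:1]>>C[Si](C)(C)C[SiH2:1][SiH:5](Cl)Cl`. As drawn, from left to right, this step is an insertion of a silylene into the Si-H bond of a hydrosilane.

Reading the two sides against each other, Si5-Si1 forms, Si5-H1 forms and Si1-H1 breaks, so two bonds are made and one is lost. Two molecules become one: in the product, Si5 carries its two chlorines, the former H1 and Si1, while Si1 keeps two hydrogens and the methylene group. The saddle point and the minima on both sides were optimised at B3LYP-D3(BJ)/def2-SVP, and each other level in this discussion is a single point on those geometries.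

What can be asked of this one saddle point is narrow. How high does the barrier stand at each level? How far does its value differ from one level to the next? And what does the reaction energy come to at each of them? Here the level is B3LYP-D3(BJ)/def2-SVP in the gas phase, energies are told in electronic energy and a barrier is measured from the separated molecules, save where something else is named.

Take the shifts first, one level at a time. Going from B3LYP-D3(BJ)/def2-SVP to B3LYP/6-31G(d)//B3LYP-D3(BJ)/def2-SVP, in electronic energy in the gas phase, raises the barrier, counted from the separated molecules, by 10.0 kcal/mol. For the second of the single-point levels, going from B3LYP-D3(BJ)/def2-SVP to ωB97X-D/6-311+G(d,p)//B3LYP-D3(BJ)/def2-SVP, in electronic energy in the gas phase, raises the barrier, counted from the separated molecules, by 1.1 kcal/mol.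

Now the barriers themselves, headed by the level of the geometry and then in the same order. In the calculation, with the saddle point and the minima on both sides kept as optimised at B3LYP-D3(BJ)/def2-SVP, the barrier in electronic energy above the separated molecules in the gas phase comes to 12.7 kcal/mol at B3LYP-D3(BJ)/def2-SVP, 22.7 kcal/mol at B3LYP/6-31G(d) and 13.8 kcal/mol at ωB97X-D/6-311+G(d,p).

There remains the energy between the two sides of the drawn reaction, the product set against the two reactants. The level of the geometry yields a reaction energy of -37.6 kcal/mol at B3LYP-D3(BJ)/def2-SVP in the gas phase, in electronic energy, between the separate, relaxed molecules of the two sides. The first of the single-point levels gives a reaction energy of -27.1 kcal/mol at B3LYP/6-31G(d)//B3LYP-D3(BJ)/def2-SVP in the gas phase, in electronic energy, between the separate, relaxed molecules of the two sides. The second of them yields a reaction energy of -37.6 kcal/mol at ωB97X-D/6-311+G(d,p)//B3LYP-D3(BJ)/def2-SVP in the gas phase, in electronic energy, between the separate, relaxed molecules of the two sides.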